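A: The forecaster saw the structures, the bonds that change, the level, the medium and the question, and it saw no number of the calculation: no energy, no length, no bond order. The step as drawn is `CO[C@@H:7]([CH:2]=[CH2:3])[C@@H:1](C(F)(F)F)[CH:4]=[CH2:6]>>CO/[CH:7]=[CH:2]/[CH2:3][CH2:6]/[CH:4]=[CH:1]/C(F)(F)F`

B: What can anyone read off that drawing?

A: C7 carries the methoxy group and C1 carries the trifluoromethyl group, and these two carbons are bonded to each other. C7 is also bonded to C2, which has a double bond to C3. C1 is also bonded to C4, which has a double bond to C6. The six carbons C3, C2, C7, C1, C4 and C6 thus form an open chain in the reactant, with a double bond at each end.

B: And which bonds change?

A: C7-C1 breaks and C3-C6 forms. C2-C7 and C1-C4 each rise to a double bond, while C3-C2 and C4-C6 each drop to a single bond.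

A: As drawn, from left to right, this step is a Cope rearrangement.

B: What did the forecaster make of the two substituents?

A: The forecaster reasoned that their place on the carbons of the breaking bond would matter most. It argued that the methoxy oxygen would weaken C7-C1 even in the reactant. The forecaster thought that the trifluoromethyl group would stabilize developing radical or anionic character at C1. Both effects were expected to push the transition state toward a dissociative character.

B: Where did that lead for the height of the barrier?

A: The forecaster judged the step to be driven downhill. It reasoned that a downhill step with loosened bonding at both ends should have a barrier clearly below that of the unsubstituted diene.

B: And for the geometry?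

A: The forecaster expected C3-C6 to be long at the transition state because little bond making would have taken place. It expected C7-C1 to be already stretched by then.

B: Did it commit itself on the position of the transition state?

A: The forecaster concluded that the transition state would be early despite the stretched breaking bond. It argued that the favoured product side and the barely developed forming bond should decide the matter.

B: Then on to the calculation. What convention do its energies follow?

A: The level is ωB97M-V/def2-TZVP//B3LYP-D3(BJ)/def2-SVP in the gas phase, the energies are given in enthalpy and a barrier is counted from the reactant at its lowest located minimum, unless something else is named.

B: How do the two ends of the step compare?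

A: The step carries a reaction energy of -4.7 kcal/mol at ωB97M-V/def2-TZVP//B3LYP-D3(BJ)/def2-SVP in the gas phase, in enthalpy, between the reactant and the product, each at its lowest located minimum.

B: And how high is the climb?

A: The calculation gives a 35.8 kcal/mol barrier at ωB97M-V/def2-TZVP//B3LYP-D3(BJ)/def2-SVP in the gas phase, in enthalpy, above the reactant at its lowest located minimum. The blind forecast of 27.0 kcal/mol for the barrier in enthalpy above the reactant at its lowest located minimum at ωB97M-V/def2-TZVP//B3LYP-D3(BJ)/def2-SVP in the gas phase came out 8.8 kcal/mol too low.

B: Is the structure at the top a genuine saddle point?

A: The optimised structure has a single imaginary frequency of 445i cm-1.

B: Take the forming bond.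

A: Two lengths frame it: C3-C6 at 1.55 Å at the product end of the path, and C3-C6 at 2.27 Å at the transition state. The forecast of 2.25 Å for C3-C6 came out 0.02 Å too short, which counts as a hit.

B: Now the breaking bond.

A: In the calculation it has C7-C1 at 1.56 Å at the reactant end of the path, and C7-C1 at 2.17 Å at the transition state. The forecast of 2.05 Å for C7-C1 came out 0.12 Å too short, which counts as a hit.

B: Lengths are one measure. How far have the bonds come at the saddle point?

A: By bond order is meant the Wiberg bond order in the IAO basis, by charge the IAO charge, at B3LYP-D3(BJ)/def2-SVP. The two bonds of the drawing that form and break carry a C3-C6 bond order of 0.34 at the transition state and a C7-C1 bond order of 0.41.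

B: And the four bonds around them?

A: The two that gain double-bond character stand at a C2-C7 bond order of 1.31 and a C1-C4 bond order of 1.36. The two drawn double in the reactant stand at a C3-C2 bond order of 1.55 and a C4-C6 bond order of 1.55.

B: Put the first two on a scale from reactant to product.

A: C3-C6 has covered 34% of the way to its product bond order, and C7-C1 has covered 57% of the way to its product bond order. Along the path the bonds change in one stage. The two forming and breaking bonds have made 45% of their change in bond order on average at the transition state.

B: So where does the transition state stand?

A: The blind forecast that the transition state would be early does not hold: the transition state is central.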